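The bonds to make and to break can be read off the drawn step `FC(F)[C:3](C(F)F)=[O+:1][O-:7].Fc1ccccc1C[OH:8]>>Fc1ccccc1C[O:8][C:3](C(F)F)(C(F)F)[O:1][OH:7]`: C3-O8 and O7-H8 form, and O8-H8 breaks. As the new bond to O8 arrives, C3-O1 drops to a single bond.

The step drawn here, read from left to right, is an addition of the O-H bond of a single water or alcohol molecule across a carbonyl oxide, computed in the gas phase.

Partner A is `[O-:7][O+:1]=[C:3](C(F)F)C(F)F`, which bears O1, C3 and O7, and partner B is `[OH:8]Cc1ccccc1F`, which bears H8 and O8. In partner A, C3 carries two difluoromethyl groups and a double bond to O1; O1 bears the formal positive charge and O7 the formal negative one. In partner B, O8 sits on a methylene group attached to a benzene ring, and the neighbouring ring carbon carries fluorine.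

Which frontier orbitals of the two partners lie closer in energy? Here the calculation compares both pairings: the gap from the HOMO of partner B to the LUMO of partner A at B3LYP-D3(BJ)/def2-SVP, 3.3 eV, is smaller than the gap from the HOMO of partner A to the LUMO of partner B at B3LYP-D3(BJ)/def2-SVP, 6.9 eV.

How long are the three reacting bonds at the saddle point? The optimised structure has 2.00 Å for C3-O8 and 1.47 Å for O7-H8 and 1.07 Å for O8-H8 at the transition state. For comparison, the path starts from an O8-H8 distance of 0.98 Å at the reactant end of the path. At its other end stand a C3-O8 distance of 1.40 Å at the product end of the path and an O7-H8 distance of 0.98 Å.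

How far has each bond come by then? For this question, by bond order is meant the Wiberg bond order in the IAO basis, at B3LYP-D3(BJ)/def2-SVP. Around C3, the saddle point carries a bond order of 0.34 for C3-O8 at the transition state and a bond order of 1.41 for C3-O1. Around H8, it carries a bond order of 0.27 for O7-H8 and a bond order of 0.61 for O8-H8. Measured along the whole change, the three forming and breaking bonds have made 27% of their change in bond order on average, and O7-H8 and O8-H8 are about equally far along at the transition state.

Where on the way from reactants to product does this structure lie, and does the path pause at an intermediate? The answer to the location is short: the saddle point is early. As for the course of the reaction, the path runs in one stage.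

Now the energies. For all that comes next, unless something else is named, barriers are counted from the separated molecules and given in enthalpy, in the gas phase, at ωB97M-V/def2-TZVP//B3LYP-D3(BJ)/def2-SVP.

What does it cost to bend each partner into its shape at the saddle point? In the calculation, the electronic distortion energy of partner A at B3LYP-D3(BJ)/def2-SVP in the gas phase, 16.2 kcal/mol, is larger than that of partner B, 8.8 kcal/mol. Opposite this cost stands an electronic interaction energy of -36.3 kcal/mol between the two distorted partners at the transition state at B3LYP-D3(BJ)/def2-SVP in the gas phase.

How high is the barrier? The saddle point comes with a -7.7 kcal/mol barrier above the separated molecules, in enthalpy at ωB97M-V/def2-TZVP//B3LYP-D3(BJ)/def2-SVP in the gas phase. Beside it stands a 4.3 kcal/mol barrier above the complex of the two partners, in enthalpy at ωB97M-V/def2-TZVP//B3LYP-D3(BJ)/def2-SVP in the gas phase.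

The minus sign means that the saddle point lies below the separated molecules, which first bind to a complex 12.0 kcal/mol below them.

Where does the step end? Its end point is a reaction energy of -58.1 kcal/mol between the separate, relaxed molecules of the two sides, in enthalpy at ωB97M-V/def2-TZVP//B3LYP-D3(BJ)/def2-SVP in the gas phase.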